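`Brc1ccc([C:4]#[C:3][CH2:8][B:7]2OCCO2)cc1.[CH2:2]=[O:6]`

Six atoms make up the ring in which the bonds change, C4, C3, C8, B7, O6 and C2, and they come from two molecules: `Brc1ccc([C:4]#[C:3][CH2:8][B:7]2OCCO2)cc1.[CH2:2]=[O:6]>>Brc1ccc([C:4](=[C:3]=[CH2:8])[CH2:2][O:6][B:7]2OCCO2)cc1`. As drawn, from left to right, this step is a propargylboration of an aldehyde, in which the far end of the triple bond takes the carbonyl carbon over a ring of six. One reactant, `Brc1ccc([C:4]#[C:3][CH2:8][B:7]2OCCO2)cc1`, is an aryl alkyne: the triple bond runs between C4 and C3, a para-bromophenyl ring stands on C4, and C3 carries the methylene carbon C8, which is bonded to the boron atom B7. B7 belongs to a five-membered ring closed by two oxygens and an ethylene bridge. The other reactant, `[CH2:2]=[O:6]`, is formaldehyde, with its carbon C2 double-bonded to the oxygen O6 and carrying two hydrogens. The right side holds a single molecule, `[CH2:8]=[C:3]=[C:4]([CH2:2][O:6][B:7]1OCCO1)c1ccc(Br)cc1`, an allene whose three carbons in a row are C8, C3 and C4, with C8 as a methylene end. Two bonds are new on this side. C4-C2 forms, joining the formaldehyde carbon to the aryl-bearing carbon of the former alkyne, and B7-O6 forms, joining boron to the former carbonyl oxygen. C8-B7 breaks. As drawn, C3-C8 rises to a double bond, C4-C3 goes from triple to double, and O6-C2 drops to a single bond. In the product, C2 is a methylene carbon between C4 and O6, and B7 is bonded to three oxygens: O6 and the two of the five-membered ring. The two reaction energies told here are taken between the separate, relaxed molecules of the two sides, as the product side's energy less the reactant side's; the level is B3LYP-D3(BJ)/def2-SVP in the gas phase, for geometries and harmonic frequencies too; throughout this class two molecules become one. This step has an electronic reaction energy of -48.5 kcal/mol; with zero-point energy it stands at -44.3 kcal/mol: a correction of +4.2 kcal/mol. Zero-point energy is what vibrations hold even at absolute zero, and the correction is its change from the reactant side to the product side; one molecule made from two has more vibrations than the two had together. Across all classes, over 30,156 computed steps in which two molecules become one (none larger than 28 non-hydrogen atoms), the corrections centre on a median of +4.5 kcal/mol, with four in five between +3.4 kcal/mol and +5.6 kcal/mol; for a step whose class is not counted, that gives the rule by the count of molecules: electronic reaction energy plus 4.5 kcal/mol, margin 1.1 kcal/mol. That count is mostly of cycloadditions, though, and a whole class of any kind can lie outside its margin. In this class by itself 48 steps are counted: a median correction of +3.8 kcal/mol, with four in five from +3.1 kcal/mol to +4.3 kcal/mol; this step's own correction lies inside that range. The class's rule gives a further step's reaction energy with zero-point energy as its electronic reaction energy plus 3.8 kcal/mol, and its margin is 0.7 kcal/mol, that range's farthest reach from its median, which covers at least four in five of the counted steps; such a margin covers the correction alone and says nothing of how accurate either reaction energy is. This step by the count of molecules: -44.0 kcal/mol, against -44.3 kcal/mol from the calculation, a gap of 0.3 kcal/mol, inside the count's margin of 1.1 kcal/mol. With the class's median instead, -48.5 kcal/mol plus 3.8 kcal/mol makes -44.7 kcal/mol, 0.4 kcal/mol away from the computed -44.3 kcal/mol, inside the class's margin of 0.7 kcal/mol; of the two the rule by the count of molecules lands nearer.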